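`[CH:4]#[N+:7][S-:1].C[C:8]1=[CH:9]CCCC1=O>>C[C@@:8]12C(=O)CCC[C@@H:9]1[S:1][N:7]=[CH:4]2`

`[CH:4]#[N+:7][S-:1].CO[C:8]1=[CH:9]CCCC1=O>>CO[C@:8]12C(=O)CCC[C@H:9]1[S:1][N:7]=[CH:4]2`

One class holds both reactions shown: taken from left to right as drawn, either one is a 1,3-dipolar cycloaddition of a nitrile sulfide to an alkene.

A single group separates the two reactions: the methyl member has a methyl group on C8, and the methoxy member has a methoxy group there, bonded to C8 through its oxygen. On the left-hand side of each reaction stand two molecules. One, shared by both members, is the nitrile sulfide, a chain of C4, N7 and S1 with a hydrogen on C4, a positive formal charge on N7 and a negative one on S1. The other is a six-membered carbocyclic ketone with a C8-C9 double bond, C8 being bonded to the carbonyl carbon. On the right-hand side stands one neutral molecule, in which a new five-membered ring of C4, N7, S1, C9 and C8 shares the C8-C9 bond with the six-membered ring. Two bonds form, C4-C8 and S1-C9, and no bond is gone entirely. C4-N7, triple on the left, is double on the right, and C8-C9 is single there. The changed group sits on C8 on both sides, on an atom whose bonds change, next to C9 and, on the right-hand side, next to C4.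

Reaction energies are ranked with their signs, the more negative being the lower, and not ranked at 1.0 kcal/mol or less apart; reactants and products keep the structures optimised at B3LYP-D3(BJ)/def2-SVP, where their harmonic frequencies are computed as well; the level B3LYP-D3(BJ)/def2-SVP and the gas phase are common to the four reaction energies; for both members the reaction energy is taken between the separate, relaxed molecules of the two sides, right-hand side less left-hand side; the conditions behind a free energy are an ideal gas at 1 atm for each molecule, and 298.15 K; both reactions join two molecules into one; the entropy lost with the free motion of two molecules enters only the free energy, with a plus sign.

The methyl member's reaction energy in electronic energy amounts to -39.5 kcal/mol, the methoxy member's to -36.5 kcal/mol: the methyl member is lower in reaction energy by 3.0 kcal/mol.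

Taken in free energy, the reaction energy is -22.8 kcal/mol in the methyl member's case and -20.7 kcal/mol in the methoxy member's: a difference of 2.1 kcal/mol, and the methyl member lies lower.

The methoxy member's reaction energy less the methyl member's equals the energy of an exchange on paper, in which the methoxy member's reaction runs forwards and the methyl member's backwards.

On going from electronic energy to free energy the reaction energy of the methyl member shifts by +16.7 kcal/mol, the one of the methoxy member by +15.8 kcal/mol; the difference was +3.0 kcal/mol and becomes +2.1 kcal/mol: a change of 0.9 kcal/mol.

For this class the count runs over 1,131 pairs, which draw on 621 reactions: one reaction energy shifts by 17.4 kcal/mol and a pair's difference by 0.7 kcal/mol (median sizes); in eight pairs out of ten the difference changes by 1.4 kcal/mol at most; a lower member is named in electronic energy in 879 pairs; in free energy that member stays lower in 802, gives way in none, and the call is too close in 77; that count includes this pair.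

For one more pair from the class, the difference in electronic energy serves as the estimate in free energy, to within 1.4 kcal/mol eight times out of ten; the ranking is kept in 802 of 879 ranked pairs; the 0.7 kcal/mol of a difference compares with 17.4 kcal/mol for a reaction energy on its own: at least double; the counts compare one setting with the other and give no verdict on the harmonic treatment.

Carried over unchanged, this pair's difference would be off by 0.9 kcal/mol, within the 1.4 kcal/mol allowed; and the methyl member keeps the lower reaction energy from electronic energy to free energy.

How often such an estimate holds was counted on some computed cases of the class; for further cases it may hold less often.

The electronic reaction energies are better taken from ωB97M-V/def2-TZVP, which on the same geometries gives -47.4 kcal/mol for the methyl member and -44.3 kcal/mol for the methoxy member.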